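The forecaster's first thought on seeing the two structures was that a three-atom unit would add across a triple bond and close a ring. Let us put the structures on the board before we go through that reasoning. Here partner A is `[CH2:9]=[N+:5]([O-:6])C1CC1`, which bears N5, O6 and C9, and partner B is `[CH:8]#[C:3]COC`, which bears C3 and C8. In partner A the nitrogen N5 carries a formal positive charge, the oxygen O6 a formal negative one, and C9 is a methylene end; a cyclopropyl ring hangs on N5. In partner B the carbon C3 carries the methoxymethyl group and C8 carries only a hydrogen. As drawn, C9-C3 forms and O6-C8 forms, so a ring closes, and the product is `COC[C:3]1=[CH:8][O:6][N:5](C2CC2)[CH2:9]1`. In that product the ether side chain stands on the ring carbon next to the methylene C9.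

Now the reasoning from the structures alone. The forecaster mistook the carbon end of the three-atom unit for the more nucleophilic terminus, which in a nitrone such as partner A is the oxygen, and reasoned that the oxygen would be the more electronegative one. It reasoned that the carbon-carbon contact should therefore be the shorter of the two at the transition state. The forecaster thought that attack on the substituted carbon of the triple bond would stretch that contact somewhat, while the contact of oxygen with the terminal carbon would stay the longer one. The cyclopropyl group was expected to matter little for the forming bonds. For the height of the climb, the forecaster judged that the methoxymethyl group would do little to activate the triple bond. It thought that neither partner would be a reactive one of its kind. It reasoned that counting from the complex of the partners would add something for freedom of motion lost on the way up. As for the look of the saddle point, the forecaster pictured bond formation as advanced with the ring not yet closed, so it expected a transition state between the two ends of the path.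

We turn to the calculation, geometry first. In the optimised saddle point the reacting atoms form a ring of five atoms, and it carries a single imaginary frequency of 399i cm-1. On the carbon-carbon side we find C9-C3 measuring 2.16 Å at the transition state. The forecast of 2.20 Å for C9-C3 is 0.04 Å longer than the calculated value and counts as a hit. On the oxygen side the structure has O6-C8 measuring 2.10 Å. For this second contact, the forecast of 2.42 Å for O6-C8 is 0.32 Å longer than the calculated value. The guess that the carbon-carbon contact would be the shorter of the two does not hold: O6-C8 is slightly shorter. For scale, the closed ring shows C9-C3 measuring 1.51 Å at the product end of the path and O6-C8 measuring 1.36 Å.

What moves in the imaginary mode? There C9-C3 makes up 63% of the stretching of the two forming bonds in the imaginary mode, and O6-C8 makes up 37% of the stretching of the two forming bonds in the imaginary mode.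

Next the height, and we need a convention before any energy goes on the board: energies are given in free energy (low modes after Grimme, 1 M) at ωB97M-V/def2-TZVP//B3LYP-D3(BJ)/def2-SVP in the gas phase, unless something else is named, and a barrier is counted from the complex of the two partners. From that starting point the climb comes out as a barrier of 21.0 kcal/mol in free energy (low modes after Grimme, 1 M) above the complex of the two partners at ωB97M-V/def2-TZVP//B3LYP-D3(BJ)/def2-SVP in the gas phase. The blind forecast of 24.0 kcal/mol for the barrier in free energy (low modes after Grimme, 1 M) above the complex of the two partners at ωB97M-V/def2-TZVP//B3LYP-D3(BJ)/def2-SVP in the gas phase lies 3.0 kcal/mol over the calculated value. On the other side of the saddle point we have a reaction energy in free energy (low modes after Grimme, 1 M) between the minima at the two ends of the path at ωB97M-V/def2-TZVP//B3LYP-D3(BJ)/def2-SVP in the gas phase that comes to -36.1 kcal/mol.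

How far have the bonds come at the top? A word on the bookkeeping: the bond orders are of Wiberg's kind, in the IAO basis and the charges are IAO charges, at B3LYP-D3(BJ)/def2-SVP. For the two new contacts, the bond order of C9-C3 at the transition state, 0.35, and that of O6-C8, 0.33, are about the same. Within partner A the calculation has a bond order of 1.38 for C9-N5 at the transition state and a bond order of 1.23 for N5-O6, and the former triple bond shows a bond order of 2.47 for C3-C8. Counted as progress, C9-C3 has made 35% of its change in bond order, and O6-C8 has made 29% of its change in bond order. Over both, the two forming bonds have made 32% of their change in bond order on average. On where the saddle point sits along the path, the blind forecast that the transition state would be central does not hold: this is an early transition state.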